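Bonds to make and break, labels as in `[CH3:9][OH:4].FC(F)C[CH:1]=[O:7]>>[CH2:9]=[O:4].FC(F)C[CH2:1][OH:7]`. As drawn, from left to right, this step is an uncatalysed transfer of two hydrogens from an alcohol to a carbonyl group. H9-C9 and O4-H4 break, while H9-C1 and H4-O7 form. The alcohol is methanol: C9 carries H9 and two other hydrogens, and O4 carries H4. The carbonyl partner is an aldehyde of three carbons: C1 bears one hydrogen and the double bond to O7, and from C1 the chain runs through a methylene group to a terminal carbon with two fluorines and one hydrogen. C9-O4 rises to a double bond, which makes formaldehyde, with two hydrogens left on C9. C1-O7 drops to a single bond, and the product is a three-carbon alcohol with two hydrogens on C1 and the former H4 on O7. Every barrier is taken from the separated molecules; one level serves throughout, B3LYP-D3(BJ)/def2-SVP, and the energies are electronic; the geometries are those optimised in the gas phase, and a solvent model enters by single-point energies on them. For this step a barrier of 23.2 kcal/mol in a conductor-like polarizable continuum model of acetonitrile stands beside one of 22.1 kcal/mol in the SMD (solvation model based on density) continuum model of acetonitrile, and the shift is -1.1 kcal/mol. Taking the 249 counted steps of the class together, the barrier shifts by a median of -0.8 kcal/mol, in eight of ten steps by -1.0 kcal/mol to -0.5 kcal/mol; this step, itself counted, lies below that span. For a further step that belongs to this class, its barrier in the conductor-like model of acetonitrile less 0.8 kcal/mol stands for the one in the SMD model of acetonitrile; the margin on that is 0.3 kcal/mol, the span's greatest distance from the median; what the margin covers is the shift's spread among the counted steps, not a model's error. This step's barrier by the rule is 23.2 kcal/mol less 0.8 kcal/mol, which is 22.4 kcal/mol, beside 22.1 kcal/mol computed in the SMD model of acetonitrile, so that 0.3 kcal/mol lies between the two, inside the margin; with nothing taken off the gap would be 1.1 kcal/mol; the margin goes by the span's longer side, so a step past the end that lies nearer the median may still be inside it. On the same geometries the more reliable ωB97M-V/def2-TZVP puts this step's gas-phase barrier 9.5 kcal/mol higher than B3LYP-D3(BJ)/def2-SVP does.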